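`C=C/[CH:9]=[CH:1]\[CH:4]=[CH:6]/[CH2:3]C(C)(C)C>>C=C[CH2:9]/[CH:1]=[CH:4]\[CH:6]=[CH:3]\C(C)(C)C`

`C=C/[CH:9]=[CH:1]\[CH:4]=[CH:6]/[CH2:3]c1ccc(F)cc1>>C=C[CH2:9]/[CH:1]=[CH:4]\[CH:6]=[CH:3]\c1ccc(F)cc1`

Each of the two reactions drawn here, read from left to right, is a [1,5]-sigmatropic hydrogen shift.

Common to both reactions is an open chain of seven carbon atoms with three carbon-carbon double bonds alternating with single bonds. A vinyl group stands on C9, C1-C9 and C6-C4 are drawn double, the single bond C4-C1 links them, and the single bond C3-C6 joins C6 to C3. C3 ends the chain as a saturated carbon bearing H3. In the tert-butyl member and the 4-fluorophenyl member alike, the H3-C9 bond forms and the H3-C3 bond breaks: H3 passes from C3 to C9, across C6, C4 and C1. In the same step, C3-C6 rises to a double bond, C4-C1 rises to a double bond, C6-C4 drops to a single bond and C1-C9 drops to a single bond. The one group that differs is the substituent on C3: tert-butyl in the tert-butyl member, 4-fluorophenyl in the 4-fluorophenyl member. It is bonded directly to C3, the atom whose bond to H3 breaks. Each product is a conjugated diene with double bonds at C1-C4 and C3-C6, the group stands on the alkene carbon C3, and C9 is a methylene carbon between the diene and the vinyl group.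

A barrier means, for both members, the height above the reactant at its lowest located minimum; a gap is called only where it is larger than 1.0 kcal/mol; the energies in both media rest on the geometries optimised in the gas phase; electronic energy and the level B3LYP-D3(BJ)/def2-SVP apply to every barrier here.

The barriers in the gas phase are 40.2 kcal/mol for the tert-butyl member and 35.9 kcal/mol for the 4-fluorophenyl member: the two lie 4.3 kcal/mol apart, and the 4-fluorophenyl member has the lower barrier.

The tert-butyl member comes to a barrier of 40.8 kcal/mol in a conductor-like polarizable continuum model of acetonitrile, the 4-fluorophenyl member to one of 36.8 kcal/mol; the gap is 4.0 kcal/mol, and the lower barrier is the 4-fluorophenyl member's.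

The tert-butyl member's barrier moves by +0.6 kcal/mol from the gas phase to the conductor-like model of acetonitrile, the 4-fluorophenyl member's by +0.9 kcal/mol; the 4-fluorophenyl member's barrier less the tert-butyl member's makes a gap of -4.3 kcal/mol before the change and of -4.0 kcal/mol after, a move of 0.3 kcal/mol.

With 146 pairs of 105 reactions of this class counted, barriers move by 0.4 kcal/mol in the median, gaps by 0.2 kcal/mol, each taken without its sign; in eight of ten pairs the gap moves by 0.6 kcal/mol at most; counted over the 58 pairs whose gap is called in the gas phase: the same order in the conductor-like model of acetonitrile in 53, the other order in none, too close to call in 5; this pair is one of those counted.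

As for a further pair of this class, the estimate of the gap in the conductor-like model of acetonitrile is the gap in the gas phase, to within 0.6 kcal/mol in eight cases of ten; a barrier by itself moves by 0.4 kcal/mol in the median, at least twice as far as a gap (0.2 kcal/mol); the 0.6 kcal/mol comes from the spread of the gaps' moves and says nothing of the error of the continuum model.

This pair's own move of the gap, 0.3 kcal/mol, lies within the 0.6 kcal/mol that covers eight cases of ten; the 4-fluorophenyl member has the lower barrier in the gas phase and in the conductor-like model of acetonitrile alike: the order holds.

How often such an estimate holds was counted on some computed cases of the class; for further cases it may hold less often.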